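Which bonds have to be made and broken in `[CH:2]#[N+:3][CH2-:9].CCC[C:4]#[C:8]C>>CCC[C:4]1=[C:8](C)[CH2:9][N:3]=[CH:2]1`? The step drawn here, read from left to right, is a 1,3-dipolar cycloaddition of a nitrile ylide to an alkyne. You need two new bonds, C2-C4 and C9-C8, and nothing breaks outright: C4-C8 drops from a triple to a double bond. What are the two molecules? The ylide `[CH:2]#[N+:3][CH2-:9]` is a chain of three heavy atoms: C2 bears one hydrogen and a triple bond to N3, N3 carries the formal positive charge, and C9 is a methylene end with the formal negative charge. The alkyne `CCC[C:4]#[C:8]C` has a propyl chain on C4 and a methyl group on C8. And what is new in `CCC[C:4]1=[C:8](C)[CH2:9][N:3]=[CH:2]1`? You now have an uncharged five-membered ring of C2, N3, C9, C8 and C4, in which N3 is doubly bonded to C2.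

Both barriers are electronic energies in the gas phase, counted from the separated molecules, on geometries from B3LYP-D3(BJ)/def2-SVP. At M06-2X/def2-TZVP this step's barrier is 13.0 kcal/mol, at ωB97M-V/def2-TZVP 12.3 kcal/mol: a move by -0.7 kcal/mol. Eight of ten of the 143 steps of its class computed alike show a move between -0.7 kcal/mol and 0.0 kcal/mol, with a median of -0.4 kcal/mol: this step lies at the lower edge of that span. From M06-2X/def2-TZVP to ωB97M-V/def2-TZVP the class hardly moves in the median, by -0.4 kcal/mol; a next step of this class computed alike is best given the allowance: 0.4 kcal/mol around its barrier at M06-2X/def2-TZVP with the median added, which held for eight of ten or more of the counted steps. 0.7 kcal/mol is this step's miss with nothing added, 0.3 kcal/mol its miss with the median added (13.0 kcal/mol gives 12.6 kcal/mol, against 12.3 kcal/mol at ωB97M-V/def2-TZVP); the second is within the allowance. The 143 steps counted do not include this step.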